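`C[CH:4]=[O:3].C[CH:9]=[O:1]`

Two bonds have to be made here: C4-O1 forms and O3-C9 forms. Nothing has to be cut outright, but each carbonyl group gives up its double bond: C4-O3 drops to a single bond, and C9-O1 drops to a single bond. The starting materials are two molecules of the same aldehyde, `C[CH:4]=[O:3]` and `C[CH:9]=[O:1]`. Each oxygen goes to the carbonyl carbon of the other molecule, and the product is `C[C@@H:4]1[O:3][C@H:9](C)[O:1]1`, a ring of alternating carbon and oxygen atoms with a methyl group on each carbon.

At the saddle point the reacting atoms C4, O3, C9 and O1 form a ring of four atoms. That structure, like the minima on both sides of it, was optimised at B3LYP-D3(BJ)/def2-SVP in the gas phase; the other levels named below only re-evaluate the energy on those structures.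

For somebody who reads a barrier in a paper and wants to plan around it, the questions are plain ones. How high is the climb to this four-atom ring? How much does the number move when the level changes while the structures stay as they are? What is the share of the dispersion term?

A word on conventions comes before any number: what follows is electronic energy at B3LYP-D3(BJ)/def2-SVP in the gas phase wherever nothing else is named, with each barrier counted from the separated molecules.

For the climb itself, keeping the structures of the saddle point and of the minima on both sides as B3LYP-D3(BJ)/def2-SVP gave them, the barrier in electronic energy above the separated molecules in the gas phase is 37.5 kcal/mol at B3LYP-D3(BJ)/def2-SVP, 40.5 kcal/mol at B3LYP/def2-SVP and 37.8 kcal/mol at M06-2X/def2-TZVP.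

On the dispersion term, the calculation gives a separate figure: at B3LYP-D3(BJ)/def2-SVP, in electronic energy, the D3(BJ) dispersion term lowers the barrier, counted from the separated molecules, by 3.1 kcal/mol.

Then comes the change of level, where the calculation finds that going from B3LYP-D3(BJ)/def2-SVP to M06-2X/def2-TZVP//B3LYP-D3(BJ)/def2-SVP, in electronic energy in the gas phase, moves the barrier, counted from the separated molecules, by 0.3 kcal/mol, which counts as about the same.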